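Take the reaction as drawn, and look at what sits on the reacting atoms: `CC(C)=[C:9]1[O:6][C:4](=O)[C@H:3]1C(=O)C(F)(F)F>>CC(C)=[C:9]=[O:6].O=C(C(F)(F)F)[CH:3]=[C:4]=O`. The step drawn here, read from left to right, is a [2+2] cycloreversion of a 4-alkylidene beta-lactone to two ketenes. What do you find on C3? One hydrogen and a trifluoroacetyl group, whose carbonyl carbon is bonded directly to C3, and C3 is a stereocentre. And on C9? A double bond out of the ring to a carbon that bears two methyl groups. C4 carries a carbonyl oxygen, and O6 is the ring oxygen, bonded to both C4 and C9. You can count the ring yourself: C3, C4, O6 and C9 make four members. Which bonds change? C3-C9 breaks and C4-O6 breaks. C3-C4 rises to a double bond, and O6-C9 rises to a double bond. Where do the atoms end up? You find C9 and O6 in `CC(C)=[C:9]=[O:6]`, the ketene in which C9 carries double bonds to O6 and to the carbon with the two methyl groups. You find C3 and C4 in `O=[C:4]=[CH:3]C(=O)C(F)(F)F`, the ketene in which C4 carries double bonds to C3 and to its oxygen, with the trifluoroacetyl group on C3. The barriers told here are electronic energies, all at B3LYP-D3(BJ)/def2-SVP; a solvent model enters by single points alone, on the geometries optimised in the gas phase; a barrier is counted from the reactant at its lowest located minimum. From the gas phase to a conductor-like polarizable continuum model of acetonitrile this step's barrier goes from 50.6 kcal/mol to 51.6 kcal/mol, a shift of +1.0 kcal/mol with the change of medium. Among the steps counted for the class, 55 in all, the median shift of the barrier is -4.7 kcal/mol; eight of ten lie between -7.1 kcal/mol and -2.9 kcal/mol; this step, itself counted, lies above that span. For a further step that belongs to this class, the class's rule gives that step's barrier in the conductor-like model of acetonitrile as the one in the gas phase less 4.7 kcal/mol; the margin that goes with the estimate is 2.4 kcal/mol, the farthest that the span runs from its median; the margin tells how well the one medium's barrier can stand in for the other's, nothing on the continuum model's accuracy; at 2.4 kcal/mol the margin is over half of the median's 4.7 kcal/mol: the rule says which way the barrier shifts rather than how far. With this step's own numbers the rule reads 50.6 kcal/mol less 4.7 kcal/mol, or 45.9 kcal/mol; in the conductor-like model of acetonitrile the calculation finds 51.6 kcal/mol, a distance of 5.7 kcal/mol, outside the margin; without the 4.7 kcal/mol of the rule the gap is 1.0 kcal/mol, the smaller of the two: here the 4.7 kcal/mol takes the estimate further off.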